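`[N-:1]=[N+:4]=[O:5].C[Si](C)(C)/[CH:9]=[CH:3]/C`

Let us put the two molecules on the board and read them slowly. In the alkene, C9 and C3 are joined by the double bond. C9 carries the trimethylsilyl group, so silicon sits directly on a reacting carbon, with its three methyl groups one atom further out. C3 carries a single methyl group. Each of the two carbons also keeps one hydrogen. Nitrous oxide is a chain of three atoms, N1, N4 and O5, with a formal negative charge on N1 and a formal positive charge on N4. With labels, the step reads `[N-:1]=[N+:4]=[O:5].C[Si](C)(C)/[CH:9]=[CH:3]/C>>C[Si](C)(C)[C@H:9]1[N:1]=[N:4][O:5][C@@H:3]1C`. As drawn, from left to right, this step is a 1,3-dipolar cycloaddition of nitrous oxide to an alkene.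

Now we trace the atoms across the arrow. N1 ends up on C9, the carbon with the silicon, and O5 ends up on C3, the carbon with the methyl group. Two bonds form, N1-C9 and O5-C3. The drawn product is a ring of five atoms: C9, N1, N4, O5 and C3. C3-C9 drops to a single bond, and O5-N4 drops to a single bond as well. N1-N4 is drawn double on both sides of the arrow. N4 gains no new partner, and in the drawn product neither nitrogen carries a formal charge.

Let us write our conventions in the corner of the board. The level is B3LYP-D3(BJ)/def2-SVP in the gas phase, the energies are given in electronic energy and a barrier is counted from the complex of the two partners, unless something else is named. The bond orders are of Wiberg's kind, in the IAO basis and the charges are IAO charges. Along the path the bonds change in one stage.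

We begin at the reactant end of the path, with our eyes on the two pairs of atoms that have to bond, O5 with C3 and N1 with C9. 4% of the way along the stretch of the path in which the bonds change, the electronic energy at B3LYP-D3(BJ)/def2-SVP in the gas phase lies 14.3 kcal/mol above the complex of the two partners; O5-C3 measures 2.46 Å (bond order 0.06), N1-C9 measures 2.45 Å (0.07).

We mark that point on the board and walk on. Where does the transition state lie? The transition state is reached at 45% of the stretch of the path in which the bonds change. How far have the forming bonds come there? The two forming bonds have made 39% of their change in bond order at the transition state, on average: by that measure (under 40% early, over 60% late) it is early; where it lies on the way, in per cent of the stretch, is another measure. How high is the climb? The calculation gives a barrier that comes to 25.4 kcal/mol in electronic energy above the complex of the two partners at B3LYP-D3(BJ)/def2-SVP in the gas phase. Beside it we write a barrier that comes to 29.5 kcal/mol in electronic energy above the complex of the two partners at ωB97M-V/def2-TZVP//B3LYP-D3(BJ)/def2-SVP in the gas phase.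

We turn now to the next point we mark on the path, and look again at C9 with N1 and at C3 with O5. 49% of the way along the stretch of the path in which the bonds change, the electronic energy at B3LYP-D3(BJ)/def2-SVP in the gas phase lies 25.2 kcal/mol above the complex of the two partners; O5-C3 measures 2.05 Å (bond order 0.37), N1-C9 measures 1.99 Å (0.49). The path goes on beyond the point at 49% of that stretch: the energy there is still 30.2 kcal/mol above the minimum at the product end of the path. The calculation assigns the step a reaction energy of -5.0 kcal/mol in electronic energy between the minima at the two ends of the path at B3LYP-D3(BJ)/def2-SVP in the gas phase.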